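`C/[N:6]=[C:3](C)/[C:8](C)=[CH:7]/N`

One bond has to be made in this step and none has to be broken. C7-N6 forms, and it joins the two ends of the four-atom chain N6, C3, C8, C7. In the open-chain reactant `C/[N:6]=[C:3](C)/[C:8](C)=[CH:7]/N`, N6 is the imine nitrogen and carries a methyl group; C3 and C8 each carry a methyl group; C7 carries one hydrogen and the amino group. In the product `C[N:6]1[C:3](C)=[C:8](C)[C@@H:7]1N` the same four atoms make up the ring. Along the chain the drawn bonds change places: C3-N6 drops to a single bond, C3-C8 rises to a double bond, and C8-C7 drops to a single bond. At the saddle point the reacting atoms form a ring of four atoms. The whole change reads `C/[N:6]=[C:3](C)/[C:8](C)=[CH:7]/N>>C[N:6]1[C:3](C)=[C:8](C)[C@@H:7]1N`.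

The saddle point and the minima on both sides of it were optimised at B3LYP-D3(BJ)/def2-SVP; every other level enters as a single point on those geometries. Two questions are open. How high is the climb to this ring closure? And by how much does that number move when the level is changed while the geometries stay as they are?

As a convention for the discussion, what follows is electronic energy at B3LYP-D3(BJ)/def2-SVP in the gas phase wherever nothing else is named, with each barrier counted from the minimum at the reactant end of the path. For the ring closure the calculation gives a barrier in electronic energy above the minimum at the reactant end of the path at B3LYP-D3(BJ)/def2-SVP in the gas phase that comes to 31.2 kcal/mol. The single points then come level by level. With the dispersion term left out, the calculation gives a barrier in electronic energy above the minimum at the reactant end of the path at B3LYP/def2-SVP//B3LYP-D3(BJ)/def2-SVP in the gas phase that comes to 30.9 kcal/mol. The next level in the series yields a barrier in electronic energy above the minimum at the reactant end of the path at M06-2X/def2-TZVP//B3LYP-D3(BJ)/def2-SVP in the gas phase that comes to 33.2 kcal/mol. The remaining level yields a barrier in electronic energy above the minimum at the reactant end of the path at ωB97M-V/def2-TZVP//B3LYP-D3(BJ)/def2-SVP in the gas phase that comes to 31.7 kcal/mol.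

The reaction energies form a separate set, taken between the open chain and the closed ring. At the level of the geometries the calculation gives a reaction energy in electronic energy between the minima at the two ends of the path at B3LYP-D3(BJ)/def2-SVP in the gas phase that comes to 15.3 kcal/mol. The first single point gives a reaction energy in electronic energy between the minima at the two ends of the path at B3LYP/def2-SVP//B3LYP-D3(BJ)/def2-SVP in the gas phase that comes to 14.8 kcal/mol. The second gives a reaction energy in electronic energy between the minima at the two ends of the path at M06-2X/def2-TZVP//B3LYP-D3(BJ)/def2-SVP in the gas phase that comes to 13.0 kcal/mol, and the third gives a reaction energy in electronic energy between the minima at the two ends of the path at ωB97M-V/def2-TZVP//B3LYP-D3(BJ)/def2-SVP in the gas phase that comes to 11.7 kcal/mol.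

What remains is the shift of the barrier against the level of the geometries, in the same sequence of levels. For this saddle point, going from B3LYP-D3(BJ)/def2-SVP to B3LYP/def2-SVP//B3LYP-D3(BJ)/def2-SVP, in electronic energy in the gas phase, moves the barrier, counted from the minimum at the reactant end of the path, by 0.3 kcal/mol, which counts as about the same. By the same calculations, going from B3LYP-D3(BJ)/def2-SVP to M06-2X/def2-TZVP//B3LYP-D3(BJ)/def2-SVP, in electronic energy in the gas phase, raises the barrier, counted from the minimum at the reactant end of the path, by 2.0 kcal/mol. Finally, going from B3LYP-D3(BJ)/def2-SVP to ωB97M-V/def2-TZVP//B3LYP-D3(BJ)/def2-SVP, in electronic energy in the gas phase, moves the barrier, counted from the minimum at the reactant end of the path, by 0.5 kcal/mol, which counts as about the same.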